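The bonds to make and break in `CO[B:4](OC)[CH2:8]/[CH:3]=[CH:9]/c1cccc(Cl)c1>>CO[B:4](OC)[C@@H:9](c1cccc(Cl)c1)[CH:3]=[CH2:8]`: B4-C9 forms and B4-C8 breaks. Boron carries two methoxy groups on both sides, and those stay put. In the reactant B4 sits on the methylene carbon C8, C3 and C9 are the two alkene carbons, and C9 bears the chlorophenyl ring. In the product B4 sits on C9, which now holds boron, the ring and one hydrogen. C8-C3 rises to a double bond and C3-C9 drops to a single bond. So boron has crossed from one end of the three-carbon chain to the other, and no atom joins or leaves. The step drawn here, read from left to right, is a 1,3-borotropic shift of an allylboron compound.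

The saddle point and the minima on both sides were optimised at B3LYP-D3(BJ)/def2-SVP, in gas phase. Every other level below is a single point on those geometries. Open questions for later me: how high does the saddle point stand above the reactant at that level? What does each other level give for this same saddle point? And what is the energy gap between the two sides at each level?

Convention for these notes: barriers are counted from the reactant at its lowest located minimum; unless something else is named they are given in electronic energy, in the gas phase, at B3LYP-D3(BJ)/def2-SVP.

The starting number for this saddle point is a barrier of 43.4 kcal/mol in electronic energy above the reactant at its lowest located minimum at B3LYP-D3(BJ)/def2-SVP in the gas phase. With the dispersion term switched off, those same geometries give a barrier of 46.4 kcal/mol in electronic energy above the reactant at its lowest located minimum at B3LYP/def2-SVP//B3LYP-D3(BJ)/def2-SVP in the gas phase. Changing the basis set, with dispersion back in, gives a barrier of 45.3 kcal/mol in electronic energy above the reactant at its lowest located minimum at B3LYP-D3(BJ)/def2-TZVP//B3LYP-D3(BJ)/def2-SVP in the gas phase. A second functional on that basis set yields a barrier of 40.3 kcal/mol in electronic energy above the reactant at its lowest located minimum at PBE0-D3(BJ)/def2-TZVP//B3LYP-D3(BJ)/def2-SVP in the gas phase. A third functional on that basis set brings a barrier of 42.1 kcal/mol in electronic energy above the reactant at its lowest located minimum at ωB97M-V/def2-TZVP//B3LYP-D3(BJ)/def2-SVP in the gas phase.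

Now the gap between the two sides, in the same order of levels. The calculation starts from a reaction energy in electronic energy between the separate, relaxed molecules of the two sides at B3LYP-D3(BJ)/def2-SVP in the gas phase that comes to 5.6 kcal/mol. Switching the dispersion term off gives a reaction energy in electronic energy between the separate, relaxed molecules of the two sides at B3LYP/def2-SVP//B3LYP-D3(BJ)/def2-SVP in the gas phase that comes to 7.8 kcal/mol. The basis set change gives a reaction energy in electronic energy between the separate, relaxed molecules of the two sides at B3LYP-D3(BJ)/def2-TZVP//B3LYP-D3(BJ)/def2-SVP in the gas phase that comes to 5.5 kcal/mol. The second functional has a reaction energy in electronic energy between the separate, relaxed molecules of the two sides at PBE0-D3(BJ)/def2-TZVP//B3LYP-D3(BJ)/def2-SVP in the gas phase that comes to 5.8 kcal/mol. The third has a reaction energy in electronic energy between the separate, relaxed molecules of the two sides at ωB97M-V/def2-TZVP//B3LYP-D3(BJ)/def2-SVP in the gas phase that comes to 3.8 kcal/mol.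

Back to the saddle point, for the differences against the level of the geometries. The dispersion term gets its own line in these notes: at B3LYP-D3(BJ)/def2-SVP, in electronic energy, the D3(BJ) dispersion term lowers the barrier, counted from the reactant at its lowest located minimum, by 3.0 kcal/mol. On the basis set step, going from B3LYP-D3(BJ)/def2-SVP to B3LYP-D3(BJ)/def2-TZVP//B3LYP-D3(BJ)/def2-SVP, in electronic energy in the gas phase, raises the barrier, counted from the reactant at its lowest located minimum, by 1.9 kcal/mol. Then the second functional: going from B3LYP-D3(BJ)/def2-SVP to PBE0-D3(BJ)/def2-TZVP//B3LYP-D3(BJ)/def2-SVP, in electronic energy in the gas phase, lowers the barrier, counted from the reactant at its lowest located minimum, by 3.1 kcal/mol. And the third: going from B3LYP-D3(BJ)/def2-SVP to ωB97M-V/def2-TZVP//B3LYP-D3(BJ)/def2-SVP, in electronic energy in the gas phase, lowers the barrier, counted from the reactant at its lowest located minimum, by 1.2 kcal/mol.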